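`CC(=O)N(C)[C:9]1=[C:7](Cl)[C:6](=[O:8])[C:1](=[O:3])[O:5]1`

Exam question: for the step drawn below, which bonds of the ring change, in what sequence, where does the transition state lie, and how high is the barrier?

The reactant is a five-membered ring. In that ring C9 carries a nitrogen that bears a methyl group and an acetyl group, and C7 next to it carries chlorine. C9 and C7 are joined by a double bond. C6 carries O8 as a carbonyl oxygen and C1 carries O3 in the same way, so the two carbonyl carbons stand side by side. The ring oxygen O5 links C1 back to C9. The reaction as drawn is `CC(=O)N(C)[C:9]1=[C:7](Cl)[C:6](=[O:8])[C:1](=[O:3])[O:5]1>>CC(=O)N(C)[C:9]([C:7](Cl)=[C:6]=[O:8])=[O:5].[C-:1]#[O+:3]`.

As drawn, from left to right, this step is a loss of carbon monoxide from a furan-2,3-dione to an alpha-oxoketene.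

Reading the two sides against each other, O5-C1 and C1-C6 break, and no bond forms as drawn. C1 and O3 leave as the diatomic product. O5-C9 rises to a double bond, C6-C7 rises to a double bond, C1-O3 rises to a triple bond, and C7-C9 drops to a single bond. C7 keeps its chlorine and C9 keeps its nitrogen.

The forecaster reasoned that C1-C6 would be weak as a single bond between two carbonyl carbons. Stretching it should let C6 and O8 relax toward a ketene. The chlorine on C7 and the amino group on C9 were expected to push electron density into that developing cumulene. The forecaster judged that O5-C1 would have partial double-bond character as an ester bond. The forecaster mistakenly thought that lone-pair donation from the nitrogen through C9 into O5 should strengthen it further, but O5 is itself a π donor, and the nitrogen's donation into the ring runs toward C7 and the C6 carbonyl. On the forecaster's reasoning, C1-C6 should therefore lengthen first, and O5-C1 should lag until the ketene had largely formed. The forecaster pictured an opening phase of C1-C6 cleavage and then a second phase of O5-C1 cleavage. That would make a path in two stages over one saddle. With C1-C6 largely broken and O5-C1 still largely intact at the saddle, the transition state should be central. The forecaster expected the amino group and the dione ring to lower the barrier somewhat.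

Now to the path itself. What follows is electronic energy at B3LYP-D3(BJ)/def2-SVP in the gas phase wherever nothing else is named, with each barrier counted from the minimum at the reactant end of the path. For the two ring bonds at C1, by bond order is meant the Wiberg bond order in the IAO basis.

Where do these two bonds stand on the climb? At 25% of the stretch of the path in which the bonds change the electronic energy at B3LYP-D3(BJ)/def2-SVP in the gas phase is 20.5 kcal/mol above the minimum at the reactant end of the path, with O5-C1 at 1.88 Å (bond order 0.43), C1-C6 at 1.69 Å (0.75).

Which of the two goes first? O5-C1 is half changed at 22% of the stretch of the path in which the bonds change, and C1-C6 is half changed at 47% of that stretch. Turning to the sequence of the two bonds, the blind forecast that C1-C6 would change before O5-C1 along the path does not hold: along the path O5-C1 changes before C1-C6. For the profile as a whole, the forecast that the path would run in two stages does not hold: the path runs in one stage.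

The next place to look is the saddle point, with the same two bonds at C1 in view. At 53% of the stretch of the path in which the bonds change the electronic energy at B3LYP-D3(BJ)/def2-SVP in the gas phase is 28.3 kcal/mol above the minimum at the reactant end of the path, with O5-C1 at 2.16 Å (bond order 0.19), C1-C6 at 2.06 Å (0.36). At that geometry O5-C1 is further along than C1-C6 at the transition state. The blind forecast that the transition state would be central does not hold: judged by how far the bond changes have come, the transition state is late.

How high is this saddle point? The calculation gives a 28.3 kcal/mol barrier in electronic energy above the minimum at the reactant end of the path at B3LYP-D3(BJ)/def2-SVP in the gas phase. Beside it stands a 26.5 kcal/mol barrier in electronic energy above the minimum at the reactant end of the path at ωB97M-V/def2-TZVP//B3LYP-D3(BJ)/def2-SVP in the gas phase. As to height, the blind forecast of 32.0 kcal/mol for the barrier in electronic energy above the minimum at the reactant end of the path at B3LYP-D3(BJ)/def2-SVP in the gas phase lies 3.7 kcal/mol over the calculated value.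

What remains to inspect is the far edge of the stretch, where the carbon of the departing carbon monoxide has all but parted from the ring atoms. At 100% of the stretch of the path in which the bonds change the electronic energy at B3LYP-D3(BJ)/def2-SVP in the gas phase is 23.5 kcal/mol above the minimum at the reactant end of the path, with O5-C1 at 2.52 Å (bond order 0.06), C1-C6 at 2.67 Å (0.05). The point at 100% of that stretch is not the path's end: its energy stands 5.3 kcal/mol above the minimum at the product end of the path. The step has a reaction energy in electronic energy between the minima at the two ends of the path at B3LYP-D3(BJ)/def2-SVP in the gas phase that comes to 18.2 kcal/mol.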